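`C[C:8](C)(C(=O)C(F)(F)F)[C:6](=O)[N:9]=[N+:7]=[N-:4]>>C[C:8](C)(C(=O)C(F)(F)F)[N:9]=[C:6]=O.[N:7]#[N:4]`

`C[C:8](C)(Br)[C:6](=O)[N:9]=[N+:7]=[N-:4]>>C[C:8](C)(Br)[N:9]=[C:6]=O.[N:7]#[N:4]`

The two reactions shown share their class: either one, taken from left to right as drawn, is a Curtius rearrangement.

The single change between the two structures is the group on C8: a trifluoroacetyl group in the trifluoroacetyl member, a bromine atom in the bromo member. On the left-hand side of each reaction stands one molecule, an acyl azide, in which C8 is bonded to the carbonyl carbon C6 and C6 to the azide chain of N9, N7 and N4. On the right-hand side stand two molecules: an isocyanate, in which C8 is bonded to N9 and N9 to C6, and dinitrogen, made up of N7 and N4. For both reactions alike, the right-hand side has one new bond, C8-N9, and C8-C6 and N9-N7 are gone. C6-N9, drawn single on the left-hand side, rises to a double bond; N7-N4 is drawn double on the left-hand side and triple on the right-hand side. The trifluoroacetyl group is joined to C8 through its ketone carbon, and the bromine atom is joined to C8 directly. C8 is one of the atoms whose bonds change, and the group stands on it on both sides of each reaction: on the left-hand side one bond from C6, on the right-hand side one bond from N9.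

Only the medium changes; the reaction energies stay electronic and at B3LYP-D3(BJ)/def2-SVP; a reaction energy is, for both members, the difference between the separate, relaxed molecules of the two sides, left-hand side subtracted from right-hand side; the same structures, those optimised in the gas phase, are used in both media; reaction energies are ranked with their signs, the more negative being the lower, and not ranked at 1.0 kcal/mol or less apart.

The reaction energies in the gas phase are -44.2 kcal/mol (the trifluoroacetyl member) and -46.3 kcal/mol (the bromo member): the bromo member is lower in reaction energy by 2.1 kcal/mol.

In a conductor-like polarizable continuum model of toluene, -44.2 kcal/mol is computed as the reaction energy of the trifluoroacetyl member, -45.9 kcal/mol as that of the bromo member: a difference of 1.7 kcal/mol, and the bromo member lies lower.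

The difference, the bromo member's reaction energy less the trifluoroacetyl member's, is itself a reaction energy: that of a formal exchange, the bromo member's reaction run forwards and the trifluoroacetyl member's run backwards.

On going from the gas phase to the conductor-like model of toluene the reaction energy of the trifluoroacetyl member shifts by 0.0 kcal/mol, the one of the bromo member by +0.4 kcal/mol; the difference was -2.1 kcal/mol and becomes -1.7 kcal/mol: a change of 0.4 kcal/mol.

For 297 pairs from 203 reactions of the class, signs aside, the median is 0.3 kcal/mol for a reaction energy's shift and 0.2 kcal/mol for a difference's change, and 0.5 kcal/mol bounds the change in eight pairs out of ten; of 148 pairs with a lower member in the gas phase, that member is still the lower in the conductor-like model of toluene in 139, the other one in none, and the call is too close in 9; this pair was itself counted.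

In the case of one more pair from this class, take the difference in the conductor-like model of toluene to be its value in the gas phase: within 0.5 kcal/mol of that value eight times out of ten; the lower member stays the lower in 139 of 148 pairs that can be ranked; for a single reaction energy the median shift is 0.3 kcal/mol, above the difference's 0.2 kcal/mol yet under two times that; the 0.5 kcal/mol reflects how the differences scatter, not how accurate the continuum model is.

Carried over unchanged, this pair's difference would be off by 0.4 kcal/mol, within the 0.5 kcal/mol allowed; and the bromo member keeps the lower reaction energy from the gas phase to the conductor-like model of toluene.

How often such an estimate holds was counted on some computed cases of the class; for further cases it may hold less often.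

The gas-phase reaction energies are better taken from ωB97M-V/def2-TZVP, which on the same geometries gives -53.8 kcal/mol for the trifluoroacetyl member and -55.5 kcal/mol for the bromo member.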